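A: In `C[Si](C)(C)O[C:5]1=[CH:9][CH:4]=[CH:6][C@@H:7]1[SiH3:2]>>C[Si](C)(C)O[C@@:5]1([SiH3:2])[CH:9]=[CH:4][CH:6]=[CH:7]1` the bond to make is Si2-C5 and the bond to break is Si2-C7.

B: Where does Si2 start out?

A: On C7, the one ring carbon of the reactant with four neighbours: Si2, a hydrogen, C6 and C5.

B: And where does it end up?

A: On C5, which carries the oxygen of the trimethylsilyloxy group and stands next to C7 in the ring. So the silyl group passes to a neighbouring ring carbon.

B: What does the ring look like as drawn?

A: It has five members, C5, C9, C4, C6 and C7, and the reactant has its double bonds at C5-C9 and C4-C6.

B: Can those stay where they are?

A: C5 takes on Si2 and ends with four neighbours: the oxygen, Si2, C9 and C7. C5-C9 drops to a single bond. C7 gives up Si2, and C7-C6 rises to a double bond. C4-C6 drops to a single bond, and C9-C4 rises to a double bond.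

B: So the product ring still holds two double bonds?

A: Yes, at C9-C4 and C7-C6, and C5 stands between C9 and C7, each of them a double-bond carbon.

B: Does any hydrogen change places?

A: None does. C7, C9, C4 and C6 each keep their one hydrogen, and Si2 keeps its three. The trimethylsilyl group stays on the oxygen, and the oxygen stays on C5.

B: That makes one bond formed, one broken and four changing order, all in one step. How high is the barrier?

A: Energies are electronic, at B3LYP-D3(BJ)/def2-SVP; the barrier is counted from the minimum at the reactant end of the path; each number in a solvent rests on single points at the gas-phase geometries and is set against the gas phase; 0.5 kcal/mol or less counts as about the same.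

A: The calculation finds a barrier of 19.9 kcal/mol in the gas phase.

B: For acetonitrile, the conductor-like model raises the barrier by 0.2 kcal/mol; SMD raises it by 0.1 kcal/mol: both count as about the same as in the gas phase.

A: For toluene, the conductor-like model raises the barrier by 0.1 kcal/mol; SMD raises it by 0.1 kcal/mol: both count as about the same as in the gas phase.

B: In the conductor-like model the barrier comes out about the same in acetonitrile and in toluene: 0.1 kcal/mol apart.

A: Charges are IAO charges.

A: The labelled atoms are Si2 and the ring carbons C5, C9, C4, C6 and C7; at them Si2-C5 forms, Si2-C7 breaks, C7-C6 and C9-C4 rise to double bonds, and C5-C9 and C4-C6 drop to single bonds.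

B: At the transition state the labelled atoms bear 0.18 e less charge, signs aside, than at the reactant end of the path.

A: In every 100 steps computed alike whose labelled atoms bear over 0.10 e less charge, signs aside, at the transition state, acetonitrile in the conductor-like model lowers the barrier in 31, raises it in 33 and leaves it about the same in 36: this step belongs to the 36 with about the same barrier; in SMD acetonitrile leaves this step's barrier about the same.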